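Hydrogen member: `C[C@@:5]12CC[C@@H:1]([CH:2]=[N:6]1)[N:4]=[N:3]2>>C[C:5]1=[N:6][CH:2]=[CH:1]CC1.[N:4]#[N:3]`. Pentafluoroethyl member: `C[C@@:5]12[C@@H](C(F)(F)C(F)(F)F)C[C@@H:1]([CH:2]=[N:6]1)[N:4]=[N:3]2>>C[C:5]1=[N:6][CH:2]=[CH:1]C[C@@H]1C(F)(F)C(F)(F)F.[N:4]#[N:3]`. One class holds both reactions shown: taken from left to right as drawn, either one is a retro-Diels-Alder loss of dinitrogen from the bridged adduct of an azine and an alkene or allene.

The single change between the two structures: on the ring carbon bonded to C5, the pentafluoroethyl member carries a pentafluoroethyl group where the hydrogen member has a hydrogen. The bond changes are identical in both reactions, and I note them once.

Left-hand side of each: one bridged bicyclic molecule with C5 and C1 as bridgeheads. C5 carries N3 and N6, C1 carries N4 and C2, and a two-carbon chain links the bridgeheads as the third bridge. Right-hand side of each: two separate molecules, dinitrogen and a six-membered ring holding one nitrogen.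

Gone on the right are C5-N3 and N4-C1: C5-N3 breaks and N4-C1 breaks. N3 and N4 are the two atoms of the dinitrogen, and N3-N4 rises to a triple bond. In the ring, C5-N6 rises to a double bond, C1-C2 rises to a double bond, and C2-N6 drops to a single bond.

Now the group's place. It stands on no atom whose bonds change. Its ring carbon is next to C5 on both sides: bonded to a bridgehead on the left, and to the doubly bonded C5 of the ring on the right. A ring methylene separates that carbon from C1 on both sides.

Lower means more negative or less positive, and a lower member is named only where the two differ by more than 1.0 kcal/mol; one definition serves both members: right-hand side less left-hand side, taken between the separate, relaxed molecules of the two sides; structures are not part of the comparison: reactants and products are the gas-phase ones in both media; what is compared throughout is the electronic reaction energy at B3LYP-D3(BJ)/def2-SVP. The reaction energies in the gas phase are -31.6 kcal/mol (the hydrogen member) and -32.9 kcal/mol (the pentafluoroethyl member): the pentafluoroethyl member is lower in reaction energy by 1.3 kcal/mol. Taken in a conductor-like polarizable continuum model of acetonitrile, the reaction energy is -29.0 kcal/mol in the hydrogen member's case and -30.7 kcal/mol in the pentafluoroethyl member's: the pentafluoroethyl member is lower in reaction energy by 1.7 kcal/mol. Run the pentafluoroethyl member's reaction forwards and the hydrogen member's backwards, on paper: the energy of that exchange is the pentafluoroethyl member's reaction energy less the hydrogen member's. The hydrogen member's reaction energy shifts by +2.6 kcal/mol between the gas phase and the conductor-like model of acetonitrile; the pentafluoroethyl member's shifts by +2.2 kcal/mol; the difference reads -1.3 kcal/mol in the gas phase and -1.7 kcal/mol in the conductor-like model of acetonitrile and so changes by 0.4 kcal/mol. In this class, where 416 pairs of 385 reactions are counted, by size, reaction energies shift by 2.4 kcal/mol in the median and differences change by 0.3 kcal/mol; eight in ten differences change by no more than 0.7 kcal/mol; 191 pairs can be ranked in the gas phase, and in the conductor-like model of acetonitrile the ranking is unchanged in 157, reversed in none and lost, as too close, in 34; the pairs counted for the class include this pair. On a further pair from this class, estimate the difference in the conductor-like model of acetonitrile by the one in the gas phase; eight times out of ten the two lie within 0.7 kcal/mol; of the 191 ranked pairs the ranking survives in 157; a difference changes by 0.3 kcal/mol in the median, a reaction energy on its own shifts by 2.4 kcal/mol: at least twice as much; the counts compare one setting with the other and give no verdict on the continuum model. This pair: a change of 0.4 kcal/mol in the difference, within the 0.7 kcal/mol that covers eight pairs in ten; the ranking is the same both times: the pentafluoroethyl member lies lower in the gas phase and in the conductor-like model of acetonitrile.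

How often such an estimate holds was counted on some computed cases of the class; for further cases it may hold less often.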